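`C[C:5](=[S:7])[O:6][c:9]1ccccc1-c1cc(F)cc(F)c1`

Start at C5. It carries a methyl group, a double bond to S7 and a single bond to O6. O6 links C5 to C9, a carbon of a benzene ring. The ring position next to C9 bears a second benzene ring with two fluorine atoms.

The step as drawn is `C[C:5](=[S:7])[O:6][c:9]1ccccc1-c1cc(F)cc(F)c1>>C[C:5]([S:7][c:9]1ccccc1-c1cc(F)cc(F)c1)=[O:6]`

As drawn, from left to right, this step is a 1,3 shift of an aryl group from oxygen to sulfur in O-aryl thiono compounds.

Read from the two structures, C9-O6 breaks and C9-S7 forms. O6-C5 rises to a double bond, and C5-S7 drops to a single bond. The ring stays attached throughout the drawing, and only its point of attachment moves from oxygen to sulfur.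

How high is the saddle point between these two structures? That question needs a convention: unless something else is named, an energy here is an electronic energy at ωB97M-V/def2-TZVP on geometries from B3LYP-D3(BJ)/def2-SVP in the gas phase and a barrier is counted from the reactant at its lowest located minimum. On that footing the calculation places the saddle point at a barrier that comes to 43.9 kcal/mol above the reactant at its lowest located minimum, in electronic energy at ωB97M-V/def2-TZVP//B3LYP-D3(BJ)/def2-SVP in the gas phase.

Does that figure stay put when the kind of energy changes? Zero-point energy is the first thing to bring in, and with it the step has a barrier that comes to 42.2 kcal/mol above the reactant at its lowest located minimum, in electronic energy with zero-point energy at ωB97M-V/def2-TZVP//B3LYP-D3(BJ)/def2-SVP in the gas phase. Enthalpy is the next kind, and there the step has a barrier that comes to 42.2 kcal/mol above the reactant at its lowest located minimum, in enthalpy at ωB97M-V/def2-TZVP//B3LYP-D3(BJ)/def2-SVP in the gas phase.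

What happens with free energy? The harmonic treatment yields a barrier that comes to 42.4 kcal/mol above the reactant at its lowest located minimum, in free energy (harmonic, 1 atm) at ωB97M-V/def2-TZVP//B3LYP-D3(BJ)/def2-SVP in the gas phase. The treatment of the low modes comes next, and it yields a barrier that comes to 42.2 kcal/mol above the reactant at its lowest located minimum, in free energy (low modes after Grimme, 1 atm) at ωB97M-V/def2-TZVP//B3LYP-D3(BJ)/def2-SVP in the gas phase.

One choice remains among the kinds of energy. The standard state of a free energy fixes the reference concentration of a dissolved species to which that free energy is referred. With this state, the harmonic treatment yields a barrier that comes to 42.4 kcal/mol above the reactant at its lowest located minimum, in free energy (harmonic, 1 M) at ωB97M-V/def2-TZVP//B3LYP-D3(BJ)/def2-SVP in the gas phase. The low-mode treatment then yields a barrier that comes to 42.2 kcal/mol above the reactant at its lowest located minimum, in free energy (low modes after Grimme, 1 M) at ωB97M-V/def2-TZVP//B3LYP-D3(BJ)/def2-SVP in the gas phase.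

From where is all this counted? A single molecule enters this step, and its lowest minimum has been the zero so far. The minimum at the reactant end of the path is a starting point of its own, and counting from it yields a barrier that comes to 43.9 kcal/mol above the minimum at the reactant end of the path, in electronic energy at ωB97M-V/def2-TZVP//B3LYP-D3(BJ)/def2-SVP in the gas phase.

Where does the step lead?

The step has a reaction energy of -10.9 kcal/mol between the minima at the two ends of the path, in electronic energy at ωB97M-V/def2-TZVP//B3LYP-D3(BJ)/def2-SVP in the gas phase.

The path shows a reaction energy of -9.3 kcal/mol between the minima at the two ends of the path, in electronic energy at B3LYP-D3(BJ)/def2-SVP in the gas phase.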